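`O=C(C(F)(F)F)/[CH:3]=[CH:8]\[CH2:2][O:9][C:7]#[N:4]`

Six atoms make up the ring where the bonds change: C3, C8, C2, O9, C7 and N4. The reaction: `O=C(C(F)(F)F)/[CH:3]=[CH:8]\[CH2:2][O:9][C:7]#[N:4]>>O=C(C(F)(F)F)[C@@H:3]([N:4]=[C:7]=[O:9])[CH:8]=[CH2:2]`. The reactant is an open-chain cyanate. The cyano carbon C7 sits on O9 and holds N4 through a triple bond, O9 sits on the methylene carbon C2, C2 is joined to C8, and C8 is joined to C3 by a double bond. Across that double bond, the methylene carbon and the ketone carbonyl are drawn cis. Groups near the reacting atoms: C3 carries the ketone carbonyl, the far side of that carbonyl is a trifluoromethyl group, and C3 and C8 each hold one hydrogen. Now the changes, all in this one step. N4-C3 forms and O9-C2 breaks. C7-O9 rises to a double bond, and N4-C7 goes from triple to double. C2-C8 rises to a double bond, and C8-C3 drops to a single bond. New in the product: C3 now bears an isocyanate group through N4 and a vinyl group made of C8 and C2, which makes C3 a stereocentre. For this reaction's class there is a card (a summary in numbers, counted over reactions of one class), made from 47 reactions that we computed ourselves; as drawn, each is a [3,3]-sigmatropic rearrangement of an allylic cyanate or thiocyanate to an isocyanate or isothiocyanate; they all start from an allyl cyanate. From one of the card's reactions to the next the (Z) group on the end carbon of the allyl part of the cyanate changes; nothing else that is drawn differs among them. At ωB97M-V/def2-TZVP//B3LYP-D3(BJ)/def2-SVP in the gas phase, all energies are electronic; a barrier counts from the minimum at the reactant end of the path. The barriers on the card centre on a median of 18.9 kcal/mol and, for eight of ten, stay between 13.8 kcal/mol and 21.0 kcal/mol. Estimating each member by the median of all the others gives a mean absolute error of 1.7 kcal/mol, and 70% of the members come out within two kcal/mol. For this reaction the estimate, the median of the other members, is 18.9 kcal/mol. Computed for this reaction itself, the barrier is 22.3 kcal/mol. That lies over the upper end of the span of the card's middle eight tenths. By 3.4 kcal/mol the estimate is too low: a miss larger than the card's mean error, 1.7 kcal/mol. At the saddle point, the card has N4-C3 between 2.42 Å and 2.66 Å in eight of ten reactions and estimates 2.52 Å; calculated: 2.39 Å; the card has O9-C2 between 2.02 Å and 2.08 Å in eight of ten reactions and estimates 2.04 Å; calculated: 2.04 Å.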